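The reaction as drawn is `c12cc(-c3nc(cs3)C[N:4]3CCc4cc(c(OC)cc4C3)OC)ccc1cccc2.C(=C)[CH2:8][Br:7]>>C=C[CH2:8][N@@+:4]1(Cc2csc(-c3ccc4ccccc4c3)n2)CCc2cc(OC)c(OC)cc2C1.[Br-:7]`. The forecaster reasoned that two neutral molecules would meet in a strongly charge-separated transition state. It thought that nothing would stabilise the developing ammonium and bromide charges, and it concluded that this should raise the barrier. The vinyl group next to C8 should help somewhat, because its pi system would overlap with the forming and breaking bonds. Bromide was thought to be a good leaving group. C8 was thought to be open to attack as a primary carbon. The forecaster judged N4 a fairly basic amine. Its ring and its thiazolylmethyl arm should hamper its approach moderately, and the thiazole should reduce its nucleophilicity slightly. The forecaster argued that the large, polarizable substrate could stabilise the ionic transition state through contacts with the allyl fragment and bromide. It reasoned that the free energy barrier would combine the electronic energy of the transition state with the translational and rotational entropy lost when two species combine. For the geometry, the forecaster argued that charge separation would have to progress far before electrostatic attraction became strong enough. It expected a strongly stretched carbon-bromine bond and a fairly short nitrogen-carbon bond at the saddle point.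

In kind, the step is a substitution of halide by a tertiary amine. N4 is the ring nitrogen of the substrate and bears the thiazolylmethyl arm, and C8 is the methylene carbon of the allyl bromide that carries Br7. In the drawn structures N4-C8 forms and C8-Br7 breaks, and the product has a formal positive charge on N4 beside a bromide ion. Behind energies and coordinates stands OrbMol v2 (a neural network potential). The measure is gas-phase free energy (298 K and 1 atm, low modes after Grimme), from the isolated molecules, if nothing else is said. The height of the step comes out as a barrier of 34.4 kcal/mol. The blind forecast of 24.0 kcal/mol for the barrier lies 10.4 kcal/mol under the calculated value. The barrier comes from a single initial conformer.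

The geometry of the saddle point comes next. GFN2-xTB yielded charges and Wiberg bond orders. The two changing bonds appear there as N4-C8 with a bond order of 0.36 at the transition state and C8-Br7 with a bond order of 0.43. The three reacting atoms form an angle, with N4-C8-Br7 at 162° at the saddle. At the breaking bond, the calculation returns C8-Br7 measuring 1.96 Å at the reactant end of the path and C8-Br7 measuring 2.57 Å at the saddle point. The guess of 2.45 Å for C8-Br7 is 0.12 Å shorter than the calculated value. The new bond appears as N4-C8 measuring 1.53 Å at the path's end and N4-C8 measuring 1.99 Å at the saddle point. The forecast of 2.10 Å for N4-C8 is 0.11 Å longer than the calculated value. The potential stands in for ωB97M-V in def2-TZVPD.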